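`C[C:1]#[N+:3][N-:8][C:7](c1cccc(C#N)c1)=[O:2]`

The bonds that have to be made and broken all lie among C1, O2, N3, N8 and C7 in `C[C:1]#[N+:3][N-:8][C:7](c1cccc(C#N)c1)=[O:2]>>C[c:1]1[n:3][n:8][c:7](-c2cccc(C#N)c2)[o:2]1`. As drawn, from left to right, this step is a ring closure of an N-acyl nitrile imine to a 1,3,4-oxadiazole. The reactant is an open chain. At one end a methyl group sits on C1, and C1 is joined to N3 by a triple bond. N3 carries a formal plus charge and is bonded to N8, which carries a formal minus charge. N8 is bonded to C7, the carbon of a carbonyl group: C7 has a double bond to O2 and a single bond to a benzene ring. That benzene ring bears a cyano group in the meta position relative to C7. The benzene ring and its cyano group stand outside the five atoms that react. C1 and O2 are the two ends of the chain C1, N3, N8, C7, O2, and in the reactant they are unconnected. C1-O2 forms, so a ring closes. One bond forms and none breaks outright. The other three changes are changes of order: C1-N3 goes from a triple to a double bond, N8-C7 rises to a double bond, and C7-O2 drops to a single bond. The product is a neutral five-membered ring of C1, N3, N8, C7 and O2, in which the methyl group stays on C1 and the benzene ring, with its cyano group, stays on C7. Both barriers count from the reactant at its lowest located minimum, at B3LYP-D3(BJ)/def2-SVP in the gas phase, with geometries and harmonic frequencies of that level; in this class one molecule passes through the saddle point. The energy that vibrations keep at absolute zero, the zero-point energy, differs between starting point and saddle point: that difference is added. 7.3 kcal/mol in electronic energy, 6.8 kcal/mol with zero-point energy: a correction of -0.5 kcal/mol. 97 reactions counted for the class: a median correction of -0.4 kcal/mol, four in five between -0.5 kcal/mol and -0.3 kcal/mol. A margin of 0.1 kcal/mol around the electronic barrier less 0.4 kcal/mol took in at least four in five of these reactions: keep it for a further reaction. 7.3 kcal/mol less 0.4 kcal/mol leaves 6.9 kcal/mol; computed: 6.8 kcal/mol; the gap, 0.1 kcal/mol, lies inside the margin.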